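I start with the groups on the reacting atoms in `C1C[N+:6]([O-:3])=[CH:4]C1.C[C:8](C)=[CH:7]C(F)(F)F>>C[C:8]1(C)[C@H:4]2CCC[N:6]2[O:3][C@H:7]1C(F)(F)F`. C8 carries two methyl groups. C7 carries the trifluoromethyl group and one hydrogen. C4 is a ring carbon with one hydrogen, and it is double-bonded to N6. N6 carries O3, with a formal positive charge on N6 and a formal negative charge on O3. Two bonds form: C4-C8 and O3-C7. C4-N6 drops to a single bond. C8-C7 drops to a single bond. A new ring of five atoms closes onto the old ring.

The step drawn here, read from left to right, is a 1,3-dipolar cycloaddition of a nitrone to an alkene.

Now the forecaster's view of the climb. The forecaster reasoned that the trifluoromethyl group would make the alkene electron-poor and help the addition somewhat. The forecaster argued that building a quaternary carbon at C8 beside the branched C4 would raise the barrier. It thought the locked dipole of the cyclic nitrone would partly offset that cost. The forecaster reasoned that trading two pi bonds for two sigma bonds should release energy, and that the quaternary carbon and the bicyclic product should give some of it back.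

I need a convention before I quote anything: energies are given in electronic energy at ωB97M-V/def2-TZVP//B3LYP-D3(BJ)/def2-SVP in the gas phase and a barrier is counted from the separated molecules, unless something else is named.

I commit to one starting number, a barrier that comes to 15.5 kcal/mol in electronic energy above the separated molecules at ωB97M-V/def2-TZVP//B3LYP-D3(BJ)/def2-SVP in the gas phase. The blind forecast of 21.0 kcal/mol for the barrier in electronic energy above the separated molecules at ωB97M-V/def2-TZVP//B3LYP-D3(BJ)/def2-SVP in the gas phase turned out 5.5 kcal/mol too high.

Now I change the kind of energy, one term at a time. With zero-point energy I have a barrier that comes to 17.4 kcal/mol in electronic energy with zero-point energy above the separated molecules at ωB97M-V/def2-TZVP//B3LYP-D3(BJ)/def2-SVP in the gas phase. Enthalpy is next, and I write down a barrier that comes to 16.5 kcal/mol in enthalpy above the separated molecules at ωB97M-V/def2-TZVP//B3LYP-D3(BJ)/def2-SVP in the gas phase. Free energy brings a barrier that comes to 31.9 kcal/mol in free energy (harmonic, 1 atm) above the separated molecules at ωB97M-V/def2-TZVP//B3LYP-D3(BJ)/def2-SVP in the gas phase. I switch the treatment of low modes and get a barrier that comes to 32.1 kcal/mol in free energy (low modes after Grimme, 1 atm) above the separated molecules at ωB97M-V/def2-TZVP//B3LYP-D3(BJ)/def2-SVP in the gas phase.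

Then the standard state. For a dissolved species, the standard state of a free energy is a fixed reference concentration of that species. The harmonic treatment now gives a barrier that comes to 30.0 kcal/mol in free energy (harmonic, 1 M) above the separated molecules at ωB97M-V/def2-TZVP//B3LYP-D3(BJ)/def2-SVP in the gas phase. The low-mode treatment gives a barrier that comes to 30.2 kcal/mol in free energy (low modes after Grimme, 1 M) above the separated molecules at ωB97M-V/def2-TZVP//B3LYP-D3(BJ)/def2-SVP in the gas phase.

I keep the geometries and change the level. The barrier in electronic energy above the separated molecules in the gas phase, always with the saddle point and the minima on both sides as optimised at B3LYP-D3(BJ)/def2-SVP, comes to 8.8 kcal/mol at B3LYP-D3(BJ)/def2-SVP, 19.8 kcal/mol at B3LYP/6-31G(d), 16.9 kcal/mol at M06-2X/def2-TZVP, 18.0 kcal/mol at ωB97X-D/def2-TZVP and 15.5 kcal/mol at ωB97M-V/def2-TZVP. I take the shifts one by one. From B3LYP-D3(BJ)/def2-SVP to B3LYP/6-31G(d)//B3LYP-D3(BJ)/def2-SVP the barrier, counted from the separated molecules, rises by 11.0 kcal/mol; both barriers are in electronic energy in the gas phase. From B3LYP-D3(BJ)/def2-SVP to M06-2X/def2-TZVP//B3LYP-D3(BJ)/def2-SVP the barrier, counted from the separated molecules, rises by 8.1 kcal/mol; both barriers are in electronic energy in the gas phase. From B3LYP-D3(BJ)/def2-SVP to ωB97X-D/def2-TZVP//B3LYP-D3(BJ)/def2-SVP the barrier, counted from the separated molecules, rises by 9.2 kcal/mol; both barriers are in electronic energy in the gas phase.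

Solvent comes last. Going from the gas phase to a conductor-like polarizable continuum model of toluene at B3LYP-D3(BJ)/def2-SVP, in electronic energy, raises the barrier, counted from the separated molecules, by 2.1 kcal/mol. Going from the gas phase to the SMD (solvation model based on density) continuum model of toluene at B3LYP-D3(BJ)/def2-SVP, in electronic energy, raises the barrier, counted from the separated molecules, by 3.0 kcal/mol. Going from the gas phase to a conductor-like polarizable continuum model of acetonitrile at B3LYP-D3(BJ)/def2-SVP, in electronic energy, raises the barrier, counted from the separated molecules, by 3.9 kcal/mol. Going from the gas phase to the SMD (solvation model based on density) continuum model of acetonitrile at B3LYP-D3(BJ)/def2-SVP, in electronic energy, raises the barrier, counted from the separated molecules, by 3.7 kcal/mol.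

Where does the step lead? The path has a reaction energy that comes to -18.8 kcal/mol in electronic energy between the minima at the two ends of the path at ωB97M-V/def2-TZVP//B3LYP-D3(BJ)/def2-SVP in the gas phase. It also has a reaction energy that comes to -11.2 kcal/mol in electronic energy between the minima at the two ends of the path at B3LYP-D3(BJ)/def2-SVP in the gas phase. I finish with a reaction energy that comes to -29.7 kcal/mol in electronic energy between the separate, relaxed molecules of the two sides at ωB97M-V/def2-TZVP//B3LYP-D3(BJ)/def2-SVP in the gas phase. The blind forecast of -24.0 kcal/mol for the reaction energy in electronic energy between the separate, relaxed molecules of the two sides at ωB97M-V/def2-TZVP//B3LYP-D3(BJ)/def2-SVP in the gas phase turned out 5.7 kcal/mol too high.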